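Exam question: which bonds change in `C[C:9]#[C:8]C.C1CC1[S:5][OH:7]>>C/[CH:9]=[C:8](\C)[S@@:5](C1CC1)=[O:7]`, and where does the barrier of this step stand among the steps of its class?

C9-H7 and C8-S5 have to be made, and O7-H7 has to be broken. As drawn, from left to right, this step is a syn addition of a sulfenic acid to an alkyne over five centres, giving the vinyl sulfoxide. The alkyne `C[C:9]#[C:8]C` has C9 and C8 joined by the triple bond, and each of these two carbons bears one methyl group. The sulfenic acid `[OH:7][S:5]C1CC1` carries a cyclopropyl ring on S5, and S5 is bonded to O7, which bears H7. In the product `C/[CH:9]=[C:8](\C)[S@:5](=[O:7])C1CC1`, C9-C8 is drawn as a double bond; C9 now bears the former H7 and its methyl group, C8 bears S5 and its methyl group, and S5 holds the cyclopropyl ring and a doubly bonded O7.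

Barriers from the separated molecules, in electronic energy, in the gas phase, on geometries optimised at B3LYP-D3(BJ)/def2-SVP. From M06-2X/def2-TZVP to ωB97M-V/def2-TZVP this step's barrier goes from 19.0 kcal/mol to 17.8 kcal/mol: by -1.2 kcal/mol. For that change the class's median is -0.6 kcal/mol over 338 steps computed alike; eight of ten lie between -1.1 kcal/mol and -0.3 kcal/mol; this step lies under the lower end of that span. On a next step computed alike the M06-2X/def2-TZVP barrier and the class's median together estimate the barrier that ωB97M-V/def2-TZVP would give, allowance 0.5 kcal/mol: in the class itself that held for eight of ten or more of the steps. Two distances for this step: 1.2 kcal/mol between its barriers at M06-2X/def2-TZVP and at ωB97M-V/def2-TZVP as they stand, 0.6 kcal/mol once the median is added (18.4 kcal/mol): the latter is outside the allowance. This step is itself among the 338 steps counted.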